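Note to self on this step, so I can rebuild it from the structures alone.

What the forecaster could see: the structures, the bonds that change, the level and the medium. What it could not see: any number from the calculation. So start where it started, with the step as drawn: `CC[C:7](=O)[N:8](C)/[CH:6]=[N:1]/CC(C)C>>CC[C:7](=O)[N:1](CC(C)C)/[CH:6]=[N:8]/C`.

As drawn, from left to right, this step is a 1,3-shift of an acyl group between the two nitrogens of an amidine.

Reading the left side: C7 is the carbonyl carbon of a propanoyl group and sits on N8. N8 also carries a methyl group and is joined to C6. C6 is double-bonded to N1, which carries the isobutyl group. On the right side, C7 sits on N1, and N8 with its methyl group is the imine end. C7-N1 forms and C7-N8 breaks, while N8-C6 rises to a double bond and C6-N1 drops to a single bond.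

The forecaster pictured the lone pair on N1 attacking C7 and C7-N8 loosening at once. The transition state was expected to be a tight ring of C7, N8, C6 and N1. The forecaster argued that the ring and the amide conjugation given up between C7 and N8 should push the barrier up; but it reasoned that a well-placed lone pair on N1 and an electrophilic C7 should hold the barrier down. The forecaster reasoned that a methyl-bearing and an isobutyl-bearing nitrogen trading roles should leave reactant and product nearly equal in energy. From that it inferred a central transition state with C7 roughly equidistant from N1 and N8. Both partial bonds were expected near one common distance around a tetrahedral-like C7. The isobutyl group on N1 might make C7-N1 marginally longer than C7-N8.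

Now the calculation. The saddle point has a single imaginary frequency of 304i cm-1.

Distances come first. The bond that breaks starts from C7-N8 at 1.41 Å at the reactant end of the path and reaches C7-N8 at 1.75 Å at the transition state. The forecast of 1.94 Å for C7-N8 is 0.19 Å longer than the calculated value.

For the bond that forms, the path ends with C7-N1 at 1.41 Å at the product end of the path and passes through C7-N1 at 1.74 Å at the transition state. The forecast of 1.97 Å for C7-N1 is 0.23 Å longer than the calculated value.

Next, how far each bond has come. By bond order is meant the Wiberg bond order in the IAO basis, by charge the IAO charge, at B3LYP-D3(BJ)/def2-SVP. The two bonds to C7 show a bond order of 0.58 for C7-N1 at the transition state and a bond order of 0.56 for C7-N8. C7-N1 stands at 52% of its change in bond order, and C7-N8 stands at 49% of its change in bond order. On average the two forming and breaking bonds stand at 51% of their change in bond order. The blind forecast that the transition state would be central holds: the saddle point is central. At the transition state, C7-N1 and C7-N8 are about equally far along.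

Inside the amidine unit, the same structure carries a bond order of 1.46 for N8-C6 at the transition state and a bond order of 1.45 for C6-N1.

Now the charges on the two nitrogens. The path starts with N8 with a charge of -0.16 e at the reactant end of the path and passes N8 with a charge of -0.24 e at the transition state. For the other nitrogen, it starts with N1 with a charge of -0.33 e at the reactant end of the path and passes N1 with a charge of -0.24 e at the transition state.

Last question: how high is the climb? The setting, unless another is named: electronic energy, ωB97X-D/def2-TZVP//B3LYP-D3(BJ)/def2-SVP, the gas phase, with a barrier measured from the minimum at the reactant end of the path. Between the two ends, the step comes out with a reaction energy that comes to -0.5 kcal/mol in electronic energy between the minima at the two ends of the path at ωB97X-D/def2-TZVP//B3LYP-D3(BJ)/def2-SVP in the gas phase. Keeping the structures of the saddle point and of the minima on both sides as B3LYP-D3(BJ)/def2-SVP gave them, the barrier in electronic energy above the minimum at the reactant end of the path in the gas phase is 35.8 kcal/mol at B3LYP-D3(BJ)/def2-SVP, 36.6 kcal/mol at B3LYP/6-31G(d), 38.8 kcal/mol at M06-2X/6-311+G(d,p), 36.6 kcal/mol at ωB97X-D/6-311+G(d,p) and 36.8 kcal/mol at ωB97X-D/def2-TZVP. The blind forecast of 30.0 kcal/mol for the barrier in electronic energy above the minimum at the reactant end of the path at ωB97X-D/def2-TZVP//B3LYP-D3(BJ)/def2-SVP in the gas phase lies 6.8 kcal/mol under the calculated value.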